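In `[CH2:5]=[CH:6][C:7](=[O:8])c1ccco1` the carbonyl carbon C7 bears a furyl ring on one side and the vinyl group of C6 and C5 on the other, so that C5, C6, C7 and O8 make up a chain of four reacting atoms. In `[CH:2]1=[CH:4]OCC1` the double bond C4-C2 lies inside a five-membered ring, and C4 is bonded to the ring oxygen. The labelled reaction is `c1coc([C:7]([CH:6]=[CH2:5])=[O:8])c1.C1C[CH:2]=[CH:4]O1>>c1coc([C:7]2=[CH:6][CH2:5][C@@H:4]3OCC[C@@H:2]3[O:8]2)c1`. The new bonds are C5-C4 and O8-C2, and the product `C1=C(c2ccco2)O[C@H]2CCO[C@H]2C1` has a six-membered ring joined to the five-membered one. At the saddle point the reacting atoms form a ring of six atoms, in the exo shape.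

The forecaster reasoned that the enone is the electron-poor component and that the ring oxygen pushes up the double bond of the cyclic partner. From this pairing it expected a barrier typical of a polar cycloaddition. For the reaction energy the forecaster argued that two pi bonds are traded for two sigma bonds, and that a double bond next to the furyl ring remains. It also reasoned that the enone conjugation would be lost, so that the energy released should stay limited.

A convention is needed at this point: what follows is electronic energy at ωB97M-V/def2-TZVP on geometries from B3LYP-D3(BJ)/def2-SVP in the gas phase wherever nothing else is named, with each barrier counted from the separated molecules. For the climb to the saddle point the calculation gives a barrier of 24.9 kcal/mol in electronic energy above the separated molecules at ωB97M-V/def2-TZVP//B3LYP-D3(BJ)/def2-SVP in the gas phase. On this quantity, the blind forecast of 18.5 kcal/mol for the barrier in electronic energy above the separated molecules at ωB97M-V/def2-TZVP//B3LYP-D3(BJ)/def2-SVP in the gas phase came out 6.4 kcal/mol too low. The product side follows with a reaction energy in electronic energy between the separate, relaxed molecules of the two sides at ωB97M-V/def2-TZVP//B3LYP-D3(BJ)/def2-SVP in the gas phase that comes to -29.6 kcal/mol. The blind forecast of -24.0 kcal/mol for the reaction energy in electronic energy between the separate, relaxed molecules of the two sides at ωB97M-V/def2-TZVP//B3LYP-D3(BJ)/def2-SVP in the gas phase came out 5.6 kcal/mol too high.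

The starting point of the count comes next. The two partners form a complex, and from it the same saddle point shows a barrier of 31.0 kcal/mol in electronic energy above the complex of the two partners at ωB97M-V/def2-TZVP//B3LYP-D3(BJ)/def2-SVP in the gas phase. At the level of the geometries, counted from the complex of the two partners the barrier in electronic energy at B3LYP-D3(BJ)/def2-SVP in the gas phase is 8.2 kcal/mol higher than counted from the separated molecules. One caution: in a basis of this size each partner borrows the other's basis functions once the two are close, which lowers the complex and the transition state by a few kcal/mol against the separated molecules (basis-set superposition).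

The level of theory is the remaining variable: keeping the structures of the saddle point and of the minima on both sides as B3LYP-D3(BJ)/def2-SVP gave them, the barrier in electronic energy above the separated molecules in the gas phase is 17.9 kcal/mol at B3LYP-D3(BJ)/def2-SVP, 25.1 kcal/mol at B3LYP/6-31G(d), 26.1 kcal/mol at ωB97X-D/def2-TZVP and 24.9 kcal/mol at ωB97M-V/def2-TZVP. Against the geometry's own level the shifts can be quoted singly: set against B3LYP-D3(BJ)/def2-SVP, B3LYP/6-31G(d)//B3LYP-D3(BJ)/def2-SVP raises the barrier, counted from the separated molecules, by 7.2 kcal/mol, both in electronic energy in the gas phase. Likewise, set against B3LYP-D3(BJ)/def2-SVP, ωB97X-D/def2-TZVP//B3LYP-D3(BJ)/def2-SVP raises the barrier, counted from the separated molecules, by 8.2 kcal/mol, both in electronic energy in the gas phase.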